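`N#CC[C:4](CC#N)=[C:7]=O.CO[C:5]#[CH:3]>>CO[C:5]1=[CH:3][C:4](CC#N)(CC#N)[C:7]1=O`

`O=[C:7]=[C:4](F)F.CO[C:5]#[CH:3]>>CO[C:5]1=[CH:3][C:4](F)(F)[C:7]1=O`

As drawn, from left to right, either reaction is a [2+2] cycloaddition of a ketene with an alkyne to a cyclobutenone.

One thing changes between the two drawings: the cyanomethyl member carries two cyanomethyl groups on C4 of its ketene, and the fluoro member carries two fluorine atoms on that same carbon. Each cyanomethyl group is joined to C4 through its methylene carbon, and the cyano group hangs on that methylene. The rest is common to both. C4 is the outer carbon of the ketene, double-bonded to C7, and C7 carries the oxygen. The partner in both members is methoxyacetylene, an alkyne with a methoxy group on C5 and a lone hydrogen on C3. Two bonds form: C4-C3 and C7-C5. No bond breaks as drawn. C4-C7 drops to a single bond, and C5-C3 goes from triple to double. The changed group sits directly on a reacting atom: C4 gains a bond and keeps both of its substituents. Each product is a cyclobutenone, a four-membered ring of carbon atoms with a ketone and a ring double bond. In that ring, C7 keeps its oxygen, C5 its methoxy group and C3 its hydrogen, while C4 holds the pair of cyanomethyl groups or the pair of fluorine atoms.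

One set of geometries, from the gas phase, serves both media; either member's barrier starts from the separated molecules; no lower barrier is named where the two lie within 1.0 kcal/mol; every barrier below is an electronic energy at B3LYP-D3(BJ)/def2-SVP. The barriers in the gas phase are 15.1 kcal/mol for the cyanomethyl member and 2.8 kcal/mol for the fluoro member; between the two lies a gap of 12.3 kcal/mol, the fluoro member being the lower. The cyanomethyl member comes to a barrier of 15.7 kcal/mol in a conductor-like polarizable continuum model of toluene, the fluoro member to one of 2.3 kcal/mol; between the two lies a gap of 13.4 kcal/mol, the fluoro member being the lower. Between the gas phase and the conductor-like model of toluene the two barriers move by +0.6 kcal/mol (the cyanomethyl member) and -0.5 kcal/mol (the fluoro member); the fluoro member's barrier less the cyanomethyl member's makes a gap of -12.3 kcal/mol before the change and of -13.4 kcal/mol after, a move of 1.1 kcal/mol. For the 66 pairs counted in this class, which 59 reactions make up, by size, the median move is 0.8 kcal/mol for a barrier and 0.3 kcal/mol for a gap, and eight gaps of ten move by 0.8 kcal/mol or less; where the gap is called in the gas phase, in 57 pairs, the order holds in the conductor-like model of toluene in 56, turns in none and is too close to call in 1; this pair is among those counted. When a further pair of the class is taken up, the gap in the conductor-like model of toluene is estimated as the gap in the gas phase, plus or minus 0.8 kcal/mol in eight cases of ten; the barriers themselves move at least twice as far: 0.8 kcal/mol in the median against 0.3 kcal/mol; none of these numbers says how accurate the continuum model is. The gap of this pair moves by 1.1 kcal/mol, which lies beyond the 0.8 kcal/mol that covers eight cases of ten; the order of the two holds, with the fluoro member the lower in the gas phase as in the conductor-like model of toluene.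

How often such an estimate holds was counted on some computed cases of the class; for further cases it may hold less often.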